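`N#CC[N:3]=[N+:2]=[N-:9].N#C[C:5]#[CH:6]`

Two bonds have to be made: N3-C6 forms and N9-C5 forms. Nothing is broken outright. The partners are the azide `N#CC[N:3]=[N+:2]=[N-:9]` and the alkyne `N#C[C:5]#[CH:6]`, and what comes out is `N#CC[n:3]1[n:2][n:9][c:5](C#N)[cH:6]1`.

What do the drawings say about the atoms involved? In the azide, N3 carries the cyanomethyl group and is bonded to the central N2, which bears the formal positive charge. N9 is the terminal nitrogen and bears the formal negative charge. In the alkyne, C5 carries a cyano group and C6 carries the hydrogen. The substituted nitrogen meets the carbon with the hydrogen, and the terminal nitrogen meets the carbon with the cyano group.

What becomes of the bonds that lie between the new ones? The product is a ring of five atoms, made up of the three azide nitrogens and the two alkyne carbons. The triple bond C6-C5 drops to a double bond, drawn as part of the ring. The formal charges on N2 and N9 are gone in the product as drawn.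

That leaves several things open. How many stages does the path have? Where on it does the transition state lie, and how high? How long are N3-C6 and N9-C5 at that place, and what do they look like further on?

Two conventions are needed for what comes next. For the energies, barriers are counted from the complex of the two partners; unless something else is named they are given in electronic energy, in the gas phase, at B3LYP-D3(BJ)/def2-SVP. For the bonds, the bond orders are of Wiberg's kind, in the IAO basis.

The number of stages is settled at once: the path has a single stage. There is then one saddle point to look for, and the two nitrogen-carbon contacts are the things to watch there.

Where does that saddle point lie? In the calculation, the transition state comes at 30% of the stretch of the path in which the bonds change. As a verdict on its place, judged by how far the bond changes have come, the transition state is early.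

What do the two contacts look like at the top? With the eye on both ends of the azide, 30% into the stretch of the path in which the bonds change, the electronic energy at B3LYP-D3(BJ)/def2-SVP in the gas phase stands at 18.6 kcal/mol above the complex of the two partners; N3-C6 is 2.06 Å long (bond order 0.34), N9-C5 is 2.35 Å long (0.23).

How high is the top, then? The optimised structures yield a barrier of 18.6 kcal/mol in electronic energy above the complex of the two partners at B3LYP-D3(BJ)/def2-SVP in the gas phase. Single points on the same geometries give a barrier of 22.3 kcal/mol in electronic energy above the complex of the two partners at ωB97M-V/def2-TZVP//B3LYP-D3(BJ)/def2-SVP in the gas phase.

At what place on the path does each new bond reach the middle of its change? For the bond at the substituted nitrogen, N3-C6 is half changed at 48% of the stretch of the path in which the bonds change. For the bond at the terminal nitrogen, N9-C5 is half changed at 60% of that stretch.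

What remains is the product side of the saddle point. The ring is closing there, and the things to look at are again the two lengths, their bond orders and the energy against the starting complex. At a place beyond both of those marks, 75% into the stretch of the path in which the bonds change, the electronic energy at B3LYP-D3(BJ)/def2-SVP in the gas phase stands at 22.9 kcal/mol below the complex of the two partners; N3-C6 is 1.51 Å long (bond order 1.04), N9-C5 is 1.81 Å long (0.85).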